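`C[C:4]#[N+:1][CH2-:8].COC[C:6]#[C:9]C>>COC[C:6]1=[C:9](C)[C:4](C)=[N:1][CH2:8]1`

`C[C:4]#[N+:1][CH2-:8].CC[C:6]#[C:9]C>>CC[C:6]1=[C:9](C)[C:4](C)=[N:1][CH2:8]1`

As drawn, from left to right, either reaction is a 1,3-dipolar cycloaddition of a nitrile ylide to an alkyne.

The methoxymethyl member and the ethyl member start from the same nitrile ylide, `[CH2-:8][N+:1]#[C:4]C`: a methyl group sits on C4, C4 is triple-bonded to the positively charged N1, and N1 is attached to C8, a methylene end that carries the negative charge. The alkyne partner has the same core in both: C6 triple-bonded to C9, with a methyl group on C9. Two bonds form in each reaction, C4-C9 and C8-C6, and none is drawn as breaking. C9-C6 is drawn triple in the alkyne and double in the product. The one change is the group on C6, an atom that gains a bond. In the methoxymethyl member, C6 carries a methylene joined to an oxygen, and that oxygen bears a methyl group. In the ethyl member, C6 carries a methylene joined directly to a methyl group. Each product is a five-membered ring of one nitrogen and four carbons, with a carbon-nitrogen double bond and a carbon-carbon double bond. C8 is the ring methylene, bonded to N1 and C6, while C4 and C9 each keep their methyl group and C6 keeps its own group.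

One set of geometries, from the gas phase, serves both media; for either member a barrier is the height above the separated molecules; the numbers compared are electronic energies at B3LYP-D3(BJ)/def2-SVP; which barrier is the lower is said only for gaps over 1.0 kcal/mol.

The barriers in the gas phase are 6.3 kcal/mol for the methoxymethyl member and 9.0 kcal/mol for the ethyl member; between the two lies a gap of 2.7 kcal/mol, the methoxymethyl member being the lower.

For the methoxymethyl member the barrier in a conductor-like polarizable continuum model of toluene is 7.0 kcal/mol, for the ethyl member it is 9.9 kcal/mol; the gap is 2.9 kcal/mol, and the lower barrier is the methoxymethyl member's.

Between the gas phase and the conductor-like model of toluene the two barriers move by +0.7 kcal/mol (the methoxymethyl member) and +0.9 kcal/mol (the ethyl member); the gap, the ethyl member's barrier less the methoxymethyl member's, goes from +2.7 kcal/mol to +2.9 kcal/mol: a move of 0.2 kcal/mol.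

For the 242 pairs counted in this class, which 245 reactions make up, a barrier's move has a median size of 1.0 kcal/mol, a gap's move one of 0.2 kcal/mol, and eight of ten gaps move by no more than 0.5 kcal/mol; 167 of the pairs have a gap that is called in the gas phase: in the conductor-like model of toluene the order is kept in 159 of these, turned round in none and too close to call in 8; the class's count takes in this pair too.

For a further pair of this class, the gap in the conductor-like model of toluene is estimated as the gap in the gas phase, plus or minus 0.5 kcal/mol in eight cases of ten; against a gap's 0.2 kcal/mol, a barrier's own median move is 1.0 kcal/mol: twice as much or more; these numbers leave aside how near the continuum model comes to the truth.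

The gap of this pair moves by 0.2 kcal/mol, which lies within the 0.5 kcal/mol that covers eight cases of ten; the methoxymethyl member has the lower barrier in the gas phase and in the conductor-like model of toluene alike: the order holds.

How often such an estimate holds was counted on some computed cases of the class; for further cases it may hold less often.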